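Start with what you can read off the drawing, the groups on and next to the reacting atoms: `c1ccc([CH:3]=[N+:5]=[N-:4])cc1.CN(C)[C:6]#[N:9]>>CN(C)[C:6]1=[N:9][N:4]=[N:5][C@H:3]1c1ccccc1`. The step drawn here, read from left to right, is a 1,3-dipolar cycloaddition of a diazo compound to a nitrile.

What is the left-hand molecule? It is phenyldiazomethane. Its carbon, C3, carries a phenyl ring and one hydrogen and is double-bonded to N5. N5 bears a formal positive charge. N4, the terminal atom of the chain, bears a formal negative charge and carries no substituent. And the partner? It is a nitrile, dimethylcyanamide. Its carbon, C6, carries a dimethylamino group through the amine nitrogen and is triply bonded to N9, the terminal atom at that end.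

Which atoms have to meet? Each end of the diazo chain pairs with one end of the nitrile. C3-C6 forms, joining carbon to carbon, and N4-N9 forms, joining nitrogen to nitrogen. So two bonds form, and the sigma framework of each reactant stays in one piece. What pays for the new bonds on the drawing? C3-N5 drops to a single bond, and C6-N9 drops to a double bond. N4-N5 is drawn as a double bond on both sides of the arrow.

What is new in the product? A five-membered ring of two carbons and three nitrogens, free of formal charges. C3 is now a stereocentre, drawn with one configuration, bearing the phenyl ring, its hydrogen, N5 and C6. C6 now bears C3 beside the dimethylamino group.

Gas phase, electronic energies, barriers from the separated molecules; the geometries come from B3LYP-D3(BJ)/def2-SVP. From M06-2X/def2-TZVP to ωB97M-V/def2-TZVP this step's barrier goes from 25.5 kcal/mol to 22.6 kcal/mol: by -2.9 kcal/mol. Over 44 steps of the class, computed alike, that change has a median of -1.7 kcal/mol; its middle eight tenths run from -2.8 kcal/mol to -1.0 kcal/mol: this step lies under the lower end of that span. What to allow for on a next step of this class computed alike: 1.1 kcal/mol around the barrier at M06-2X/def2-TZVP with the class's median added, as in eight of ten or more of these steps. For this step the sum did not come within the allowance: 23.8 kcal/mol, 1.2 kcal/mol from its barrier at ωB97M-V/def2-TZVP; with nothing added the two barriers lie 2.9 kcal/mol apart; this step is itself among the 44 steps counted.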